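We have two reactions on the board, and we begin with what is drawn. The first is `Fc1ccc([C:1]([CH:4]=[CH2:3])=[CH2:2])cc1.C[C:7]#[C:6]C#N>>C[C:7]1=[C:6](C#N)[CH2:2][C:1](c2ccc(F)cc2)=[CH:4][CH2:3]1`, and the second is `CC(C)(C)[C:1]([CH:4]=[CH2:3])=[CH2:2].C[C:7]#[C:6]C#N>>CC(C)(C)[C:1]1=[CH:4][CH2:3][C:7](C)=[C:6](C#N)[CH2:2]1`. In both, the diene ends in two methylene carbons, C2 and C3, and C4 carries a single hydrogen. On the alkyne, C6 bears the cyano group and C7 bears the methyl group. Two bonds form, C3-C7 and C2-C6, and the new ring as drawn holds six atoms: C1, C2, C6, C7, C3 and C4. Around that ring, C1-C2 and C3-C4 drop to single bonds and C6-C7 drops from a triple to a double bond, while C4-C1 rises to a double bond.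

Now the one change. The varied group stands on C1, a 4-fluorophenyl group in the first reaction and a tert-butyl group in the second. C1 forms no new bond of its own, but it is bonded directly to C2, one end of the forming C2-C6 bond. Nothing else differs between the two reactions.

What would we look for from the structures alone? The forecaster reasoned that the 4-fluorophenyl group would be conjugated with the C1-C2 double bond and would steady the allylic character developing at C1. It thought the remote fluorine would be roughly neutral. The forecaster judged that the tert-butyl group would give weak electronic help and would add repulsion beside the forming C2-C6 bond. The forecaster expected the 4-fluorophenyl member to have the lower barrier, and it guessed a size for the gap.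

Before we write any energy on the board, here the level is ωB97M-V/def2-TZVP//B3LYP-D3(BJ)/def2-SVP in the gas phase, energies are told in electronic energy and a barrier is measured from the separated molecules, save where something else is named. As to the ordering of the two members, the blind forecast that the 4-fluorophenyl member would have the lower barrier does not hold: the barrier in electronic energy above the separated molecules at ωB97M-V/def2-TZVP//B3LYP-D3(BJ)/def2-SVP in the gas phase for the 4-fluorophenyl member, 20.9 kcal/mol, is higher than that for the tert-butyl member, 19.7 kcal/mol. The blind forecast of 2.0 kcal/mol for the gap by which the 4-fluorophenyl member would lie below the other, both barriers taken in electronic energy above the separated molecules at ωB97M-V/def2-TZVP//B3LYP-D3(BJ)/def2-SVP in the gas phase, came out 3.2 kcal/mol too large. Going from the one member to the other, the barrier in electronic energy above the separated molecules at ωB97M-V/def2-TZVP//B3LYP-D3(BJ)/def2-SVP in the gas phase of the 4-fluorophenyl member lies 1.2 kcal/mol above that of the tert-butyl member.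

Next we look at the two forming bonds, C2-C6 beside the varied group and C3-C7 at the other end of the diene. For that, by bond order is meant the Wiberg bond order in the IAO basis, by charge the IAO charge, at B3LYP-D3(BJ)/def2-SVP. Setting the two members side by side, the two members are about the same in the mean share of their change in bond order that the two forming bonds have made, the charge on C3, the charge on C2, the charge on C7 and the charge on C6, all at the transition state. On the position along the path, the transition state is early in both members. How evenly do the two bonds change? The tert-butyl member has a synchronicity of 0.84 at the transition state of the tert-butyl member, and the 4-fluorophenyl member has a synchronicity of 0.89 at the transition state of the 4-fluorophenyl member.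

Where does each reaction end up, once the ring is closed? The reaction energy in electronic energy between the separate, relaxed molecules of the two sides at ωB97M-V/def2-TZVP//B3LYP-D3(BJ)/def2-SVP in the gas phase for the tert-butyl member, -67.1 kcal/mol, is lower than that for the 4-fluorophenyl member, -65.3 kcal/mol. Our last entry on the board goes to the level that supplied the geometries, and there the barrier in electronic energy above the separated molecules at B3LYP-D3(BJ)/def2-SVP in the gas phase for the tert-butyl member, 13.6 kcal/mol, is lower than that for the 4-fluorophenyl member, 15.4 kcal/mol.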